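A: Look at the groups around the reacting atoms in `O=S(=O)(Nc1cc[n:7]cc1Sc1ccccc1)C(F)(F)F.[CH3:6][Cl:3]>>O=S(=O)(Nc1cc[n+:7]([CH3:6])cc1Sc1ccccc1)C(F)(F)F.[Cl-:3]`. N7 is a ring nitrogen, and both ring carbons beside it carry only hydrogen. Opposite N7 the ring bears a sulfonamide nitrogen with a trifluoromethyl sulfonyl group, and the carbon next to that position bears a phenylthio group. C6 is a methyl carbon bonded to Cl3.

B: Which bonds have to change?

A: N7-C6 forms and C6-Cl3 breaks. In the product N7 bears a formal positive charge, and Cl3 is chloride. This is a substitution of halide by the ring nitrogen of a pyridine-type heteroarene.

B: What would one expect from the structures alone?

A: The forecaster reasoned that two neutral molecules turn into an ion pair. It argued that the sulfonamide group should pull density from the ring and leave N7 less basic than in plain pyridine. The forecaster expected a barrier somewhat above that of plain pyridine with chloromethane.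

B: And the shape of the transition state?

A: The forecaster reasoned that a less nucleophilic nitrogen should call for more stretching of C6-Cl3. It expected a clearly stretched C6-Cl3 and an N7-C6 clearly longer than the final bond.

B: Now the calculation. What does the transition state look like?

A: The optimised saddle point has N7-C6 at 1.86 Å and C6-Cl3 at 2.37 Å at the transition state, with an angle N7-C6-Cl3 of 179° at the transition state. For scale, the calculation gives a C6-Cl3 distance of 1.78 Å at the reactant end of the path and an N7-C6 distance of 1.47 Å at the product end of the path. On the forming bond, the blind forecast of 1.93 Å for N7-C6 at the transition state came out 0.07 Å too long. The forecast of 2.40 Å for C6-Cl3 came out 0.03 Å too long.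

B: How far has each bond changed there?

A: Charges and Wiberg bond orders are those of GFN2-xTB. The saddle point carries an N7-C6 bond order of 0.46 at the transition state and a C6-Cl3 bond order of 0.46.

B: Which partner gives electrons?

A: The substrate has given up charge at the transition state, and the chloromethane has taken up charge at the transition state.

B: How high is the barrier?

A: Geometries and energies were computed with OrbMol v2, a neural network potential. Turning to energy, barriers are measured from the separated molecules and given as gas-phase electronic energy, save where noted. The step comes out with a barrier of 34.9 kcal/mol. The blind forecast of 31.0 kcal/mol for the barrier came out 3.9 kcal/mol too low. Only one starting conformer was followed. The potential was fitted to reproduce ωB97M-V/def2-TZVPD.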